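Straight off the drawing, the groups around the reacting atoms: `C[CH:7](C)[C:2](C)(C)[S@@:9](C)=[O:8]>>C[C:7](C)=[C:2](C)C.C[S:9][OH:8]`. The step drawn here, read from left to right, is a sulfoxide syn elimination.

In the reactant C2 is a quaternary carbon: it carries two methyl groups, the sulfinyl sulfur S9 and the neighbouring carbon C7. C7 carries two methyl groups of its own plus one hydrogen, H7, so sulfur sits on a branched six-carbon unit, with no ring anywhere in the molecule. S9 holds a methyl group, the oxygen O8 and C2, and the drawing fixes its configuration. The two methyl groups on C2 carry hydrogens too, but the hydrogen that moves in the step as drawn is H7 on C7. Note to self: keep the two carbons straight, C2 is the one on sulfur, C7 the one that gives up hydrogen.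

Now the bond changes, by label. H7-C7 breaks and H7-O8 forms, so H7 travels from carbon to the sulfoxide oxygen. C2-S9 breaks, which cuts the sulfur unit off the carbon skeleton. C7-C2 rises to a double bond, and S9-O8 drops to a single bond.

What is new on the product side: the alkene `C[C:7](C)=[C:2](C)C` has the double bond between C7 and C2, and each of these two carbons bears two methyl groups. The other product, `C[S:9][OH:8]`, is a sulfenic acid: S9 keeps its methyl group and stays bound to O8, which now bears the former H7.

Barriers from the reactant at its lowest located minimum, in electronic energy, in the gas phase, on geometries optimised at B3LYP-D3(BJ)/def2-SVP. At B3LYP-D3(BJ)/def2-SVP this step's barrier is 22.7 kcal/mol, at B3LYP-D3(BJ)/def2-TZVP 28.9 kcal/mol: a move by +6.2 kcal/mol. The 48 steps of its class computed alike show +6.5 kcal/mol in the median for that change, eight of ten between +5.8 kcal/mol and +7.3 kcal/mol: this step lies inside that span. A next step of this class computed alike: its barrier at B3LYP-D3(BJ)/def2-SVP plus the class's median, give or take 0.8 kcal/mol, is what to expect at B3LYP-D3(BJ)/def2-TZVP: it held in eight of ten or more of these steps. For this step too the sum came within the allowance: 29.2 kcal/mol, 0.3 kcal/mol from its barrier at B3LYP-D3(BJ)/def2-TZVP; with nothing added the two barriers lie 6.2 kcal/mol apart; this step is one of the 48 steps counted.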